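`FC(F)(F)[C:8]([CH:6]=[CH2:5])=[CH2:4].COC(=O)[C:7](Br)=[CH2:1]>>COC(=O)[C@:7]1(Br)[CH2:5][CH:6]=[C:8](C(F)(F)F)[CH2:4][CH2:1]1`

`C[C:8]([CH:6]=[CH2:5])=[CH2:4].COC(=O)[C:7](Br)=[CH2:1]>>COC(=O)[C@@:7]1(Br)[CH2:5][CH:6]=[C:8](C)[CH2:4][CH2:1]1`

Read from left to right, both reactions drawn here are of one class: each is a Diels-Alder reaction.

What stays the same in both reactions is the dienophile, `[CH2:1]=[C:7](Br)C(=O)OC`. Its double bond is C7-C1: C7 carries a bromine atom and a methoxycarbonyl group, and C1 is a methylene end. The carbon frame of the diene is also shared, a chain of four carbons running C4, C8, C6, C5, with C4 and C5 as its methylene ends and C8 and C6 as its two inner carbons. Two bonds form, C5-C7 and C4-C1, each joining an end of the diene to a carbon of the dienophile, and the drawing marks no bond as breaking. C5-C6 drops to a single bond, C8-C4 drops to a single bond, and C7-C1 drops to a single bond, while C6-C8 rises to a double bond.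

The one group that is changed stands on C8: a trifluoromethyl group in the trifluoromethyl member, a methyl group in the methyl member. C8 forms no new bond itself. It sits next to C4, an atom that does.

Each product is a ring of six carbons, C7, C5, C6, C8, C4 and C1, with its double bond at C6-C8. In each, C7 holds the bromine atom and the methoxycarbonyl group, and C8 holds the changed group.

Both members' barriers are counted from the separated molecules; every barrier below is computed at B3LYP-D3(BJ)/def2-SVP in the gas phase; the geometries come from B3LYP-D3(BJ)/def2-SVP for both kinds of energy, the harmonic frequencies from the same level; at 1.0 kcal/mol or less a gap counts as too close to call; 298.15 K and 1 atm, ideal gas, are the conditions of the free energies; from two separated molecules a barrier in free energy also counts the free motion that is lost when the two move as one at the saddle point, which the electronic energy leaves out. Each member's transition state is the exo one; the endo paths are not compared here.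

The trifluoromethyl member's barrier stands at 8.8 kcal/mol and the methyl member's at 10.2 kcal/mol in electronic energy; between the two lies a gap of 1.4 kcal/mol, the trifluoromethyl member being the lower.

The trifluoromethyl member comes to a barrier of 23.0 kcal/mol in free energy, the methyl member to one of 24.2 kcal/mol; the trifluoromethyl member's is the lower by 1.2 kcal/mol.

The change from electronic energy to free energy moves the trifluoromethyl member's barrier by +14.2 kcal/mol and the methyl member's by +14.0 kcal/mol; the gap, the methyl member's barrier less the trifluoromethyl member's, goes from +1.4 kcal/mol to +1.2 kcal/mol: a move of 0.2 kcal/mol.

With 3,505 pairs of 3,749 reactions of this class counted, a gap moves by 0.3 kcal/mol in the median where a barrier moves by 15.0 kcal/mol (sizes alone), and by 0.7 kcal/mol or less in eight pairs of ten; of the 2,051 pairs whose gap is called in electronic energy, the order is kept in free energy by 1,832, turned round by 1 and too close to call for 218; this pair is among those counted.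

With a further pair of the class in view, carry the gap over from electronic energy to free energy unchanged and allow 0.7 kcal/mol, which covers eight cases of ten; the barriers themselves move at least twice as far: 15.0 kcal/mol in the median against 0.3 kcal/mol; none of these numbers says how accurate the harmonic treatment is.

Worked on this pair: a move of 0.2 kcal/mol, within the 0.7 kcal/mol that eight of ten keep; the trifluoromethyl member has the lower barrier in electronic energy and in free energy alike: the order holds.

How often such an estimate holds was counted on some computed cases of the class; for further cases it may hold less often.

Outside that comparison, on the same geometries, the more reliable ωB97M-V/def2-TZVP gives electronic barriers of 16.2 kcal/mol for the trifluoromethyl member and 17.4 kcal/mol for the methyl member.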